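`C[C:2][O:1]C.C[SiH:5](C)c1cccnc1`

Two groups sit on the divalent carbon C2 of `C[C:2][O:1]C`: a methyl group and the methoxy group, joined through its oxygen O1. That carbon has these two neighbours and no others, and the molecule carries no formal charge. The partner is `C[SiH:5](C)c1cccnc1`, a silane whose silicon Si5 holds two methyl groups, a pyridine ring and the hydrogen H5. The ring is attached through the carbon one atom removed from the ring nitrogen. The two molecules end up as one, `C[C@@H:2]([O:1]C)[Si:5](C)(C)c1cccnc1`. As drawn, from left to right, this step is an insertion of a singlet carbene into the Si-H bond of a hydrosilane.

Between the named atoms, two bonds are new on the product side, C2-Si5 and C2-H5, and one is gone, Si5-H5. H5 passes from Si5 to C2, and the silicon takes up C2 in its place, with four neighbours on both sides. C2 has four neighbours in the product: the methyl carbon, O1, Si5 and the former H5. These four differ from one another, which makes C2 a stereocentre, and the drawing gives it one configuration.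

Only the level of the energy changes: the geometries are those of B3LYP-D3(BJ)/def2-SVP; all energies are electronic energies in the gas phase; reaction energies are differences between the separate, relaxed molecules of the two sides. For this step the calculation gives a reaction energy of -77.4 kcal/mol at B3LYP-D3(BJ)/def2-SVP and of -73.5 kcal/mol at ωB97M-V/def2-TZVP, a shift of +3.9 kcal/mol. Within the class, over 39 counted steps, the shift has a median of +2.9 kcal/mol, eight of ten from +1.6 kcal/mol to +3.8 kcal/mol; among those counted, this step lies over that span. As to a further step of the class, its reaction energy at B3LYP-D3(BJ)/def2-SVP plus 2.9 kcal/mol stands for the one at ωB97M-V/def2-TZVP; the margin is 1.3 kcal/mol (how far the span above reaches from its median); the margin tells how well the one level can stand in for the other in this class, not how accurate either is. For this step the rule yields -77.4 kcal/mol plus 2.9 kcal/mol, that is -74.5 kcal/mol, where ωB97M-V/def2-TZVP gives -73.5 kcal/mol, 1.0 kcal/mol away, inside the margin; a step beyond the span's end nearer the median can still lie inside the margin, which is the span's longer side.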